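How high is the barrier in front of the step drawn here, with a radical on a benzene ring and an allyl group one oxygen away?

The reaction as drawn: `O(C[CH:6]=[CH2:3])c1ccc(OC(C)=O)c([c:9]1)C[C@@]1([C@H](CC[C@@]2(C(=C)CCC[C@@H]12)C)C)C>>C[C@H]1CC[C@]2([C@@H](CCCC2=C)[C@]1(C)Cc1[c:9]2c(OC[C@H:6]2[CH2:3])ccc1OC(C)=O)C`

What happens here is a closure of a five-membered ring by an aryl radical onto an allyl group.

Start with the structures. C9 is the ring carbon with the radical, and it carries neither hydrogen nor substituent. One of its ring neighbours bears the oxygen of the allyl ether; the other bears the methylene group that links the benzene ring to the two-ring hydrocarbon part of the molecule. The same benzene ring also carries an acetate group. From the ether oxygen the allyl group runs through a methylene group to C6, which holds one hydrogen, and on to C3, which holds two. One bond forms, C6-C9, and no drawn bond breaks. C3-C6 becomes a single bond, and the product carries the radical on C3. The new ring holds five atoms, one of them the ether oxygen.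

How close are C6 and C9 at the saddle, and what does C3-C6 look like there? The reactant has C3-C6 measuring 1.32 Å at the path's reactant end. The transition state has C6-C9 at 2.31 Å at the saddle point and a C3-C6 distance of 1.34 Å at the saddle. The product has C6-C9 measuring 1.54 Å at the product end and a C3-C6 distance of 1.48 Å at the product end of the path.

What does the step cost, and where does it finish? For the energies, numbers mean gas-phase electronic energy, counted from the starting minimum. A neural network potential named OrbMol v2 supplied both energies and geometries. The step faces a barrier of 1.9 kcal/mol. As a whole it comes out with a reaction energy of -31.7 kcal/mol, between the minima at either end. One starting conformer lies behind the barrier. The potential approximates ωB97M-V/def2-TZVPD.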